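`CC(=O)OC[C:5]1=[CH:1][CH:9]=[CH:8][C@:7]1(C)[CH:3]=O`

Let us start with the ring on the board. It has five carbons, and the one saturated ring carbon is C7, which carries a methyl group and the formyl carbon C3. On one side of C7 stands C5, bearing the acetoxymethyl group. On the other side stands C8, which has a single hydrogen and a double bond to C9.

We write the step out in full: `CC(=O)OC[C:5]1=[CH:1][CH:9]=[CH:8][C@:7]1(C)[CH:3]=O>>CC(=O)OC[C:5]1=[C:7](C)[C@@H:8]([CH:3]=O)[CH:9]=[CH:1]1`.

As drawn, from left to right, this step is a [1,5]-sigmatropic shift of an acyl group around a cyclopentadiene ring.

Reading the two sides, we see that C3-C8 forms and C3-C7 breaks. In the drawing, C7-C5 rises to a double bond and C9-C1 rises to a double bond, while C8-C9 and C1-C5 each drop to a single bond.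

Now, what should this cost? The forecaster reasoned that the formyl group should be especially mobile. The forecaster argued that the antibonding orbital of the carbon-oxygen double bond would accept electron density from the diene. It reasoned that the migrating carbon would stay partly trigonal, so that little distortion should be needed. The forecaster concluded that the barrier should lie below that of a shifting hydrogen or alkyl group.

And where should the step end up? The forecaster reasoned that the methyl group would gain from moving onto a doubly bonded ring carbon. The forecaster expected a further gain from a hydrogen replacing that methyl group at the saturated position. The forecaster concluded that the step should release energy.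

Let us fix our convention for the numbers: energies are given in electronic energy at ωB97M-V/def2-TZVP//B3LYP-D3(BJ)/def2-SVP in the gas phase, unless something else is named, and a barrier is counted from the reactant at its lowest located minimum.

Reaching the saddle point takes a 15.2 kcal/mol barrier in electronic energy above the reactant at its lowest located minimum at ωB97M-V/def2-TZVP//B3LYP-D3(BJ)/def2-SVP in the gas phase.

The blind forecast of 21.0 kcal/mol for the barrier in electronic energy above the reactant at its lowest located minimum at ωB97M-V/def2-TZVP//B3LYP-D3(BJ)/def2-SVP in the gas phase came out 5.8 kcal/mol too high.

The path has its own starting point, and counting from there we have a 15.3 kcal/mol barrier in electronic energy above the minimum at the reactant end of the path at ωB97M-V/def2-TZVP//B3LYP-D3(BJ)/def2-SVP in the gas phase.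

Now we keep the structures and change the method of getting the energy. With the saddle point and the minima on both sides kept as optimised at B3LYP-D3(BJ)/def2-SVP, the barrier in electronic energy above the reactant at its lowest located minimum in the gas phase comes to 14.5 kcal/mol at B3LYP-D3(BJ)/def2-SVP, 11.9 kcal/mol at PBE0-D3(BJ)/def2-SVP, 11.4 kcal/mol at PBE0-D3(BJ)/def2-TZVP, 15.2 kcal/mol at ωB97X-D/def2-SVP and 15.2 kcal/mol at ωB97M-V/def2-TZVP.

We can take the shifts one at a time. Set against B3LYP-D3(BJ)/def2-SVP, PBE0-D3(BJ)/def2-SVP//B3LYP-D3(BJ)/def2-SVP lowers the barrier, counted from the reactant at its lowest located minimum, by 2.6 kcal/mol, both in electronic energy in the gas phase. Next on the board, set against B3LYP-D3(BJ)/def2-SVP, PBE0-D3(BJ)/def2-TZVP//B3LYP-D3(BJ)/def2-SVP lowers the barrier, counted from the reactant at its lowest located minimum, by 3.1 kcal/mol, both in electronic energy in the gas phase. Then we write down the remaining one: set against B3LYP-D3(BJ)/def2-SVP, ωB97X-D/def2-SVP//B3LYP-D3(BJ)/def2-SVP moves the barrier, counted from the reactant at its lowest located minimum, by 0.7 kcal/mol, which counts as about the same, both in electronic energy in the gas phase.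

That leaves the far side of the saddle point. The path ends with a reaction energy of 0.7 kcal/mol in electronic energy between the minima at the two ends of the path at ωB97M-V/def2-TZVP//B3LYP-D3(BJ)/def2-SVP in the gas phase. The calculation also has a reaction energy of 1.1 kcal/mol in electronic energy between the minima at the two ends of the path at B3LYP-D3(BJ)/def2-SVP in the gas phase. We add a reaction energy of 0.7 kcal/mol in electronic energy between the separate, relaxed molecules of the two sides at ωB97M-V/def2-TZVP//B3LYP-D3(BJ)/def2-SVP in the gas phase.

The blind forecast of -4.0 kcal/mol for the reaction energy in electronic energy between the separate, relaxed molecules of the two sides at ωB97M-V/def2-TZVP//B3LYP-D3(BJ)/def2-SVP in the gas phase came out 4.7 kcal/mol too low.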